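`Cl[C:9]#[N+:7][O-:3].C[C:1](C(F)(F)F)=[O:4]>>C[C@@:1]1(C(F)(F)F)[O:3][N:7]=[C:9](Cl)[O:4]1`

`[CH:9]#[N+:7][O-:3].C[C:1](C(F)(F)F)=[O:4]>>C[C@@:1]1(C(F)(F)F)[O:3][N:7]=[CH:9][O:4]1`

One class holds both reactions shown: taken from left to right as drawn, either one is a 1,3-dipolar cycloaddition of a nitrile oxide to a carbonyl group.

Both reactions share one left-hand partner, a ketone whose carbonyl carbon C1 is double-bonded to O4 and bears a methyl group and a trifluoromethyl group. Both also share the nitrile oxide unit C9, N7, O3, in which C9 is triple-bonded to N7, N7 carries a positive formal charge and O3 a negative one. On the right-hand side of each reaction stands one molecule, a ring of five atoms running C1, O3, N7, C9, O4 and back to C1, and it carries no formal charge. Two bonds exist there that the left-hand side lacks: C9-O4 forms and O3-C1 forms. Every atom pair bonded on the left-hand side is still bonded on the right-hand side; what is gone is one bond within each of two multiple bonds. C9-N7, a triple bond on the left-hand side, is a double bond on the right-hand side, and O4-C1 drops to a single bond. The one group that is changed stands on C9: the chloro member has chlorine there and the hydrogen member has hydrogen. On each side that group is attached directly to C9, an atom whose bonds change, and on the right-hand side C9 is the ring carbon between N7 and O4.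

Lower means further towards the negative; at 1.0 kcal/mol or less apart, two reaction energies are too close to call; neither the kind of energy nor the level changes: each number is an electronic reaction energy at B3LYP-D3(BJ)/def2-SVP; the structures of reactants and products were optimised once, in the gas phase, and both media use them; for both members the reaction energy is taken between the separate, relaxed molecules of the two sides, right-hand side less left-hand side. For the reaction energy in the gas phase the calculation returns -42.1 kcal/mol for the chloro member and -34.8 kcal/mol for the hydrogen member; the difference comes to 7.3 kcal/mol, and the lower value belongs to the chloro member. The chloro member has a reaction energy of -39.4 kcal/mol in a conductor-like polarizable continuum model of acetonitrile, the hydrogen member one of -32.4 kcal/mol; the difference comes to 7.0 kcal/mol, and the lower value belongs to the chloro member. Run the hydrogen member's reaction forwards and the chloro member's backwards, on paper: the energy of that exchange is the hydrogen member's reaction energy less the chloro member's. The shifts from the gas phase to the conductor-like model of acetonitrile are +2.7 kcal/mol (the chloro member) and +2.4 kcal/mol (the hydrogen member); with its sign, the difference is +7.3 kcal/mol before and +7.0 kcal/mol after the change, 0.3 kcal/mol apart. Within the class (42 counted pairs from 42 reactions), this change of medium shifts a reaction energy by 2.7 kcal/mol and the difference within a pair by 0.4 kcal/mol, median sizes; in eight pairs out of ten the difference changes by at most 0.7 kcal/mol; ranking is possible in the gas phase for 40 pairs: in the conductor-like model of acetonitrile the ranking comes out the same in 37, opposite in none, too close to call in 3; this pair is part of that count. If a further pair from the class is to be judged, take the difference in the conductor-like model of acetonitrile to be its value in the gas phase: within 0.7 kcal/mol of that value eight times out of ten; of the 40 ranked pairs the ranking survives in 37; one reaction energy alone shifts by 2.7 kcal/mol in the median, at least double the 0.4 kcal/mol of a difference; the 0.7 kcal/mol reflects how the differences scatter, not how accurate the continuum model is. In this pair the difference changes by 0.3 kcal/mol, within the rule's 0.7 kcal/mol; in the gas phase as in the conductor-like model of acetonitrile, the lower reaction energy belongs to the chloro member.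

How often such an estimate holds was counted on some computed cases of the class; for further cases it may hold less often.

With the geometries unchanged, a better level, ωB97M-V/def2-TZVP, gives gas-phase reaction energies of -50.0 kcal/mol for the chloro member and -41.4 kcal/mol for the hydrogen member.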